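`COc1ccc([C:7]#[N+:9][S-:5])cc1.C[C:8]1=[CH:6]C1>>COc1ccc([C:7]2=[N:9][S:5][C@@H:6]3C[C@:8]23C)cc1`

`CC(C)(C)[C:7]#[N+:9][S-:5].C[C:8]1=[CH:6]C1>>CC(C)(C)[C:7]1=[N:9][S:5][C@H:6]2C[C@@:8]12C`

Read from left to right, both reactions drawn here are of one class: each is a 1,3-dipolar cycloaddition of a nitrile sulfide to an alkene.

Both reactions share the alkene partner, methylcyclopropene: a three-membered carbon ring with the double bond C8-C6, a methyl group on C8, one hydrogen on C6 and a methylene as the third ring atom. Both also share the reacting chain of the nitrile sulfide, C7-N9-S5: C7 is triple-bonded to N9, N9 carries the formal positive charge and S5 the formal negative charge. Two bonds form, C7-C8 and S5-C6, so the ends of the chain join the two alkene carbons. C8-C6 drops to a single bond, and C7-N9 is drawn as a double bond in the products. No link between atoms is lost.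

The changed group is the one on C7. In the 4-methoxyphenyl member, C7 carries a benzene ring with a methoxy group on the ring carbon opposite the point of attachment. In the tert-butyl member, C7 carries a quaternary carbon bearing three methyl groups. C7 gains a bond in the reaction, so the group sits directly on a reacting atom.

Each product is a bicycle: a new five-membered ring of C7, N9, S5, C6 and C8 shares its C8-C6 edge with the three-membered ring. C7 keeps its group, and the methyl group stays on C8.

Either member's barrier starts from the separated molecules; the barriers are given in electronic energy, in the gas phase; each structure is the one optimised at B3LYP-D3(BJ)/def2-SVP, whatever the level of its energy; gaps of 1.0 kcal/mol or less are left uncalled.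

At B3LYP-D3(BJ)/def2-SVP, the 4-methoxyphenyl member has a barrier of 3.3 kcal/mol and the tert-butyl member one of 3.7 kcal/mol; with 0.4 kcal/mol between the two, the barriers are too close to call.

For the 4-methoxyphenyl member the barrier at ωB97M-V/def2-TZVP is 7.2 kcal/mol, for the tert-butyl member it is 8.4 kcal/mol; the 4-methoxyphenyl member's is the lower by 1.2 kcal/mol.

The barriers move by +3.9 kcal/mol for the 4-methoxyphenyl member and by +4.7 kcal/mol for the tert-butyl member between B3LYP-D3(BJ)/def2-SVP and ωB97M-V/def2-TZVP; the tert-butyl member's barrier less the 4-methoxyphenyl member's makes a gap of +0.4 kcal/mol before the change and of +1.2 kcal/mol after, a move of 0.8 kcal/mol.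

Over 522 counted pairs, made of 364 reactions of this class, a single barrier moves by a median of 5.1 kcal/mol, the gap of a pair by a median of 0.4 kcal/mol, signs left aside; eight of ten gaps stay within 0.8 kcal/mol; among the 284 pairs with a called gap at B3LYP-D3(BJ)/def2-SVP the order is the same at ωB97M-V/def2-TZVP for 243, the other way round for none and too close to call for 41; the count takes in this pair too.

For a further pair of this class, the gap at B3LYP-D3(BJ)/def2-SVP stands for the gap at ωB97M-V/def2-TZVP, give or take 0.8 kcal/mol in eight cases of ten; the barriers themselves move at least twice as far: 5.1 kcal/mol in the median against 0.4 kcal/mol; how true either level is lies outside these numbers.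

Here the gap moves by 0.8 kcal/mol, which is within the allowance of 0.8 kcal/mol; too close to call at B3LYP-D3(BJ)/def2-SVP, the pair's order is called at ωB97M-V/def2-TZVP: the 4-methoxyphenyl member has the lower barrier.

How often such an estimate holds was counted on some computed cases of the class; for further cases it may hold less often.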